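Which of the two ways of joining `ClC#[N+][N-]c1ccccc1` to `C#Cc1cccs1` has the smaller barrier, and how do the two transition states compare?

In `Cl[C:2]#[N+:8][N-:3]c1ccccc1` a chlorine sits on C2, C2 is joined to N8, N8 is joined to N3, and a phenyl ring sits on N3. In `c1csc([C:4]#[CH:1])c1` a thienyl ring sits on C4, and C1, the other carbon of the triple bond, carries a hydrogen. The ends C2 and N3 of the three-atom chain each have to bond to one carbon of the triple bond, and this can happen in two ways.

The path called substituted carbon at carbon is `Cl[C:2]#[N+:8][N-:3]c1ccccc1.c1csc([C:4]#[CH:1])c1>>Cl[c:2]1[n:8][n:3](-c2ccccc2)[cH:1][c:4]1-c1cccs1`. Here C2-C4 and N3-C1 form, and the product `Cl[c:2]1[n:8][n:3](-c2ccccc2)[cH:1][c:4]1-c1cccs1` has the thienyl ring on C4, next to the chlorine-bearing C2. The path called substituted carbon at nitrogen is `Cl[C:2]#[N+:8][N-:3]c1ccccc1.c1csc([C:4]#[CH:1])c1>>Cl[c:2]1[n:8][n:3](-c2ccccc2)[c:4](-c2cccs2)[cH:1]1`. Here C2-C1 and N3-C4 form, and the product `Cl[c:2]1[cH:1][c:4](-c2cccs2)[n:3](-c2ccccc2)[n:8]1` has the thienyl ring on C4, beside N3 and its phenyl ring. Each product is a pyrazole, a ring of five atoms.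

The forecaster reasoned that the occupied frontier orbital of the dipole would have its largest lobe on C2. It reasoned that the thienyl ring would push the larger lobe of the empty alkyne orbital onto C1. The forecaster thought that the chlorine would leave this polarization intact. The best orbital match should therefore pair C2 with C1 and N3 with C4. The forecaster judged that the approach of the thienyl and phenyl rings on that path would carry a small penalty. The substituted carbon at carbon path should be comfortable around the compact chlorine, yet it should be mismatched in its orbitals. The forecaster argued that electronic matching would count for more than the meeting of the rings. The forecaster expected that the substituted carbon at nitrogen path would have the lower barrier, and it guessed a definite size for the gap.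

What follows is electronic energy at ωB97M-V/def2-TZVP on geometries from B3LYP-D3(BJ)/def2-SVP in the gas phase, with each barrier counted from the separated molecules, wherever nothing else is named. The blind forecast that the substituted carbon at nitrogen path would have the lower barrier holds: the barrier in electronic energy above the separated molecules at ωB97M-V/def2-TZVP//B3LYP-D3(BJ)/def2-SVP in the gas phase on the substituted carbon at nitrogen path, 3.5 kcal/mol, is lower than that on the substituted carbon at carbon path, 6.2 kcal/mol. Concerning the margin between the two, the blind forecast of 2.0 kcal/mol for the gap by which the substituted carbon at nitrogen path would lie below the other, both barriers taken in electronic energy above the separated molecules at ωB97M-V/def2-TZVP//B3LYP-D3(BJ)/def2-SVP in the gas phase, came out 0.7 kcal/mol too small, which counts as a hit.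

Now the two transition states, where the reacting atoms form a ring of five atoms on both paths. The bond orders are of Wiberg's kind, in the IAO basis, at B3LYP-D3(BJ)/def2-SVP. Take C2-C4 and N3-C1: the optimised structure has lengths of 2.39 Å for C2-C4 and 2.39 Å for N3-C1 at the transition state of the substituted carbon at carbon path. At the transition state of the substituted carbon at carbon path, C2-C4 and N3-C1 are about equally far along. Turning to C2-C1 and N3-C4, the saddle point has lengths of 2.33 Å for C2-C1 and 2.80 Å for N3-C4 at the transition state of the substituted carbon at nitrogen path.

Setting the two paths against each other, the substituted carbon at nitrogen path is favoured over the substituted carbon at carbon path, of the paths computed. The barrier in electronic energy above the separated molecules at ωB97M-V/def2-TZVP//B3LYP-D3(BJ)/def2-SVP in the gas phase of the substituted carbon at nitrogen path lies 2.7 kcal/mol below that of the substituted carbon at carbon path.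

Where do the saddle points stand along their paths? The transition state is early in both paths. How far have the forming bonds come? The mean share of their change in bond order that the two forming bonds have made at the transition state of the substituted carbon at carbon path, 15%, and that at the transition state of the substituted carbon at nitrogen path, 11%, are about the same. How evenly do the two forming bonds advance? The synchronicity at the transition state of the substituted carbon at nitrogen path, 0.62, is smaller than that at the transition state of the substituted carbon at carbon path, 0.98. What of the energy of the whole reaction? The reaction energy in electronic energy between the separate, relaxed molecules of the two sides at ωB97M-V/def2-TZVP//B3LYP-D3(BJ)/def2-SVP in the gas phase on the substituted carbon at carbon path, -116.2 kcal/mol, and that on the substituted carbon at nitrogen path, -116.0 kcal/mol, are about the same.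

One question remains: how the same two barriers look with the energies taken from the geometry calculation. The barrier in electronic energy above the separated molecules at B3LYP-D3(BJ)/def2-SVP in the gas phase on the substituted carbon at carbon path, 2.4 kcal/mol, is higher than that on the substituted carbon at nitrogen path, -2.3 kcal/mol.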